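`C1COC([C:3]2=[CH:6][CH2:1]C[CH2:4]2)O1`

We have one bond to make, H4-H1, and two to break, H4-C4 and C1-H1. In the carbon frame, C4-C3 rises to a double bond, C6-C1 rises to a double bond, and C3-C6 drops to a single bond. Let us put the reactant, `[CH:6]1=[C:3](C2OCCO2)[CH2:4]C[CH2:1]1`, on the board: a five-membered ring with one double bond, between C3 and C6, with H1 on C1 and H4 on C4. C3 also carries a second five-membered ring, one that holds two oxygens. C1 and C4 are both joined to the same methylene carbon, and that carbon is still a methylene in the product. On the right we write `C1=CC(C2OCCO2)=CC1`, a ring with two double bonds, and dihydrogen, `[H][H]`.

The step drawn here, read from left to right, is a loss of dihydrogen from a five-membered ring (a 1,4-elimination across the ring).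

The two hydrogens leave from carbons that are not neighbours, and one saddle point connects the two sides. We have that saddle point and the minima on both sides as optimised at B3LYP-D3(BJ)/def2-SVP, in the gas phase. The other two levels on our board, B3LYP/def2-SVP and B3LYP-D3(BJ)/6-31G(d), are single points on those geometries. How high does the saddle point stand above the reactant? How much does that number depend on the level we ask? And how far apart do the two sides of the step lie at each level?

Barriers are counted from the reactant at its lowest located minimum; unless something else is named they are given in electronic energy, in the gas phase, at B3LYP-D3(BJ)/def2-SVP.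

We take the levels in the order their names suggest, with one change of name at a time: the dispersion term comes off, then the basis set is exchanged. What does the dispersion term do here? At B3LYP-D3(BJ)/def2-SVP, in electronic energy, the D3(BJ) dispersion term lowers the barrier, counted from the reactant at its lowest located minimum, by 2.1 kcal/mol. Now the basis set. Set against B3LYP-D3(BJ)/def2-SVP, B3LYP-D3(BJ)/6-31G(d)//B3LYP-D3(BJ)/def2-SVP raises the barrier, counted from the reactant at its lowest located minimum, by 2.8 kcal/mol, both in electronic energy in the gas phase.

With both shifts on the board, we write down the barriers themselves, in the same order of levels. The barrier in electronic energy above the reactant at its lowest located minimum in the gas phase, always with the saddle point and the minima on both sides as optimised at B3LYP-D3(BJ)/def2-SVP, comes to 61.4 kcal/mol at B3LYP-D3(BJ)/def2-SVP, 63.4 kcal/mol at B3LYP/def2-SVP and 64.2 kcal/mol at B3LYP-D3(BJ)/6-31G(d).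

Now the two ends of the step, `C1=C(C2OCCO2)CCC1` on one side, `C1=CC(C2OCCO2)=CC1` and `[H][H]` on the other, with the levels again in the same order. We begin with a reaction energy in electronic energy between the separate, relaxed molecules of the two sides at B3LYP-D3(BJ)/def2-SVP in the gas phase that comes to 33.1 kcal/mol. Next on the board comes a reaction energy in electronic energy between the separate, relaxed molecules of the two sides at B3LYP/def2-SVP//B3LYP-D3(BJ)/def2-SVP in the gas phase that comes to 31.8 kcal/mol. The last entry is a reaction energy in electronic energy between the separate, relaxed molecules of the two sides at B3LYP-D3(BJ)/6-31G(d)//B3LYP-D3(BJ)/def2-SVP in the gas phase that comes to 33.8 kcal/mol.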